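`c12n(c([nH]c1[n:8]cnc2NCCS(=O)(=O)O)=O)C.C[CH2:9][Br:2]`

Here are the structures, and the forecaster's first thought would go to the ring nitrogen N8: `c12n(c([nH]c1[n:8]cnc2NCCS(=O)(=O)O)=O)C.C[CH2:9][Br:2]>>S(O)(=O)(CCNc1nc[n+:8]([CH2:9]C)c2[nH]c(n(C)c12)=O)=O.[Br-:2]`. The drawing shows an SN2 attack on an alkyl halide by a pyridine-type ring nitrogen. Between the two sides of the drawing, N8-C9 forms and C9-Br2 breaks, and the product side carries a cation and a bromide. Before we write any number on the board, we stay with the reasoning.

The forecaster reasoned that the in-plane lone pair on N8 would attack C9 from the side opposite the bromine. It argued that pulling a cation and a bromide out of two neutral molecules should cost energy. It reasoned that the amino group and the fused urea-type ring should make N8 electron-rich, and that the large bicycle should help to carry the charge. The forecaster expected both effects to lower the barrier. The beta methyl group of the bromoethane should work against that, and the fused ring should too. The forecaster judged that the hydrogen on the neighbouring ring nitrogen and the sulfonic acid group might give the departing bromide some electrostatic help. It pictured a late, product-like transition state. The forecaster expected the carbon-bromine bond to be clearly stretched there. The forecaster expected the forming nitrogen-carbon bond to be fairly short for the same reason.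

Now we turn to the energy: gas-phase electronic energy is meant, measured from the isolated molecules, unless said otherwise. Both energies and geometries stem from OrbMol v2 (a neural network potential). We ask how high the step stands, and the calculation reports a barrier that comes to 35.1 kcal/mol. The blind guess of 24.0 kcal/mol for the barrier proved 11.1 kcal/mol too low. The path started from a single starting conformer.

We turn to the saddle point itself, and its geometry has N8-C9-Br2 at 164° at the transition state. The charges and the Wiberg bond orders are from GFN2-xTB. With those definitions on the board, we read a bond order of 0.39 for N8-C9 in the transition state and, next to it, a bond order of 0.49 for C9-Br2.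

Now the bromine side. We begin with C9-Br2 at 1.95 Å at the reactant end, and right beside it we write C9-Br2 measuring 2.57 Å at the saddle. The forecast of 2.52 Å for C9-Br2 came out 0.05 Å too short.

That leaves the nitrogen side. We write down N8-C9 measuring 1.49 Å at the product end of the path, and beside it N8-C9 measuring 1.89 Å at the transition state. The guess of 2.00 Å for N8-C9 lay 0.11 Å too long. The potential approximates ωB97M-V/def2-TZVPD.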